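Start with what stands on and next to the reacting atoms in the drawing: `CC[C@H]1[C@H](C)[C@@H:3]2[CH:7]=[CH:9][C@H:6]1[C:1](=O)[O:4]2>>O=[C:1]=[O:4].CC[C@H]1[C@H](C)[CH:3]=[CH:7][CH:9]=[CH:6]1`. As drawn, from left to right, this step is a retro-Diels-Alder loss of carbon dioxide from the bicyclic adduct of a 2-pyrone and an alkene. C3 and C6 are the two bridgeheads of the bicycle, each bearing one hydrogen, and three bridges of two atoms each join them. One bridge is the alkene, with C7 bonded to C3 and C9 bonded to C6. The second is the ester link: O4 is bonded to C3, and the carbonyl carbon C1 is bonded to C6. In the third bridge, the ring carbon next to C3 carries a methyl group and the ring carbon next to C6 carries an ethyl group. Two bonds break, C6-C1 and C3-O4. C1 leaves with O4 and its carbonyl oxygen as carbon dioxide, and O4-C1 rises to a double bond. A six-membered carbon ring remains, in which C7-C3 and C6-C9 each rise to a double bond and C9-C7 drops to a single bond. Both barriers are electronic energies in the gas phase, counted from the reactant at its lowest located minimum, on geometries from B3LYP-D3(BJ)/def2-SVP. At B3LYP-D3(BJ)/def2-SVP this step's barrier is 32.2 kcal/mol, at B3LYP-D3(BJ)/def2-TZVP 29.4 kcal/mol: a move by -2.8 kcal/mol. The 244 steps of its class computed alike show -2.4 kcal/mol in the median for that change, eight of ten between -3.0 kcal/mol and -1.9 kcal/mol: this step lies inside that span. Take the barrier at B3LYP-D3(BJ)/def2-SVP of a next step computed alike and add the median of its class; the barrier at B3LYP-D3(BJ)/def2-TZVP should lie within 0.6 kcal/mol of that: of the steps counted, eight of ten or more bear that out. Left as it stands, this step's 32.2 kcal/mol at B3LYP-D3(BJ)/def2-SVP lies 2.8 kcal/mol from its barrier at B3LYP-D3(BJ)/def2-TZVP; the class's median added gives a sum of 29.8 kcal/mol, 0.4 kcal/mol away: within the allowance. None of the 244 steps counted is this step. With the geometries unchanged, a better level, ωB97M-V/def2-TZVP, gives this step a barrier of 38.8 kcal/mol.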